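I start at the reactant end, with every bond still as drawn. One partner is `N#C[C:1]#[N+:3][O-:2]`. The other is `COC(=O)[C:7](Br)=[CH2:8]`. I read the first one atom by atom. C1 carries a cyano group and is triply bonded to N3. N3 has a formal positive charge. O2 sits on N3 with a formal negative charge. Now the alkene. C7 carries the bromine and the ester group. C8 is a plain methylene end.

The product is `COC(=O)[C@@:7]1(Br)[O:2][N:3]=[C:1](C#N)[CH2:8]1`. I compare it with the reactants. C1-C8 forms. O2-C7 forms. C1-N3 drops to a double bond. C8-C7 drops to a single bond. The ring as drawn has five members, and it holds C1, N3, O2, C7 and C8. C7 ends up bonded to oxygen, bromine, the ester group and C8.

My questions are these. Where on the path does the transition state lie? How high is it? Do the two new bonds close in step, or does one of them go ahead of the other?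

I need conventions now. For the energies, the level is B3LYP-D3(BJ)/def2-SVP in the gas phase and the energies are given in electronic energy, unless something else is named; a barrier is counted from the complex of the two partners. For the bonding, the bond orders are of Wiberg's kind, in the IAO basis.

I take the position of the saddle point as my opening question, and the calculation finds that the transition state lies at 25% of the stretch of the path in which the bonds change. The reacting atoms form a ring of five atoms there, with the ester carbonyl s-cis to the reacting C8-C7 double bond. Its height comes out as a barrier of 14.7 kcal/mol in electronic energy above the complex of the two partners at B3LYP-D3(BJ)/def2-SVP in the gas phase. The second level, on the same geometry, gives a barrier of 16.6 kcal/mol in electronic energy above the complex of the two partners at ωB97M-V/def2-TZVP//B3LYP-D3(BJ)/def2-SVP in the gas phase.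

I move on past the saddle point. What I want to look at is the two closing contacts, side by side. One is carbon to carbon, at the methylene end. The other is oxygen to carbon, at the atom with the bromine. I pick a point in the middle of the stretch: 49% into the stretch of the path in which the bonds change, the electronic energy at B3LYP-D3(BJ)/def2-SVP in the gas phase stands at 3.5 kcal/mol above the complex of the two partners; C1-C8 is 1.75 Å long (bond order 0.76), O2-C7 is 2.30 Å long (0.37).

That brings me to the question of sequence. In the computed path, along the path O2-C7 lags behind C1-C8.

What remains is the product end. I want to see both ring bonds there, and where the energy stands. I look at the oxygen contact at C7 in particular. Close to the end of the stretch, 97% into the stretch of the path in which the bonds change, the electronic energy at B3LYP-D3(BJ)/def2-SVP in the gas phase stands at 27.6 kcal/mol below the complex of the two partners; C1-C8 is 1.51 Å long (bond order 0.98), O2-C7 is 1.56 Å long (0.85).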